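Each reacting atom in this step carries something that can be read directly off the drawing. The reaction as drawn is `C[N-:2][N+:6]#[C:1]c1ccc([N+](=O)[O-])cc1.Cl[C:5]#[CH:8]>>C[n:2]1[n:6][c:1](-c2ccc([N+](=O)[O-])cc2)[c:5](Cl)[cH:8]1`. In the left-hand partner, N2 bears the methyl group and a formal negative charge, and it is bonded to N6, which bears a formal positive charge. N6 is joined by a triple bond to C1, and C1 bears the para-nitrophenyl ring. In the right-hand partner, a triple bond joins C5 and C8: C5 bears the chlorine atom and C8 bears the hydrogen atom. As drawn, from left to right, this step is a 1,3-dipolar cycloaddition of a nitrile imine to an alkyne.

The labels say which ends meet. C1 is paired with C5, so the carbon with the chlorine atom comes to stand next to the carbon with the para-nitrophenyl ring. N2 is paired with C8, so the carbon with the hydrogen atom comes to stand next to the nitrogen with the methyl group. Two bonds form, C1-C5 and N2-C8. C1-N6 and C5-C8, drawn triple on the left, are ring bonds on the right. The product as drawn holds a five-membered ring that carries the methyl group, the para-nitrophenyl ring and the chlorine atom as substituents.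

What the drawing leaves open is a matter of numbers, and these need a convention. Unless something else is named, an energy here is an electronic energy at B3LYP-D3(BJ)/def2-SVP in the gas phase, and a barrier is counted from the complex of the two partners. Bond orders are Wiberg bond orders in the IAO basis and charges are IAO charges.

The two pairs to watch are C1-C5 and N2-C8, and in the calculation at 3% of the stretch of the path in which the bonds change the electronic energy at B3LYP-D3(BJ)/def2-SVP in the gas phase is 9.4 kcal/mol above the complex of the two partners, with C1-C5 at 2.61 Å (bond order 0.08), N2-C8 at 2.56 Å (0.08). Where does the transition state lie? The transition state lies at 19% of the stretch of the path in which the bonds change. How high is the barrier? The calculation arrives at a barrier in electronic energy above the complex of the two partners at B3LYP-D3(BJ)/def2-SVP in the gas phase that comes to 11.7 kcal/mol. Beside it stands a barrier in electronic energy above the complex of the two partners at ωB97M-V/def2-TZVP//B3LYP-D3(BJ)/def2-SVP in the gas phase that comes to 12.8 kcal/mol. How far have the two forming bonds come at the transition state? The two forming bonds have made 15% of their change in bond order at the transition state, on average: by that measure (under 40% early, over 60% late) it is early; where it lies on the way, in per cent of the stretch, is another measure. The path runs in one stage.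

Now C1-C5 and N2-C8 again: at 74% of the stretch of the path in which the bonds change the electronic energy at B3LYP-D3(BJ)/def2-SVP in the gas phase is 50.4 kcal/mol below the complex of the two partners, with C1-C5 at 1.64 Å (bond order 1.00), N2-C8 at 1.79 Å (0.91). At 74% of that stretch the path is not yet at its end: the energy there lies 60.1 kcal/mol above the minimum at the product end of the path. The path as a whole carries a -110.5 kcal/mol reaction energy in electronic energy between the minima at the two ends of the path at B3LYP-D3(BJ)/def2-SVP in the gas phase.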